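I start with the frontier orbitals of the two molecules. Partner A is `[CH2:6]=[CH:1]/[CH:5]=[CH:3]/OC`, which bears C1, C3, C5 and C6, and partner B is `C[C:9](=[S:4])c1ccco1`, which bears S4 and C9. I write down the HOMO of partner A at -5.8 eV at B3LYP-D3(BJ)/def2-SVP and the LUMO of partner A at -0.5 eV at B3LYP-D3(BJ)/def2-SVP. Beside them I set the HOMO of partner B at -5.8 eV at B3LYP-D3(BJ)/def2-SVP and the LUMO of partner B at -2.4 eV at B3LYP-D3(BJ)/def2-SVP. Which occupied orbital lies closer to which empty one? The gap from the HOMO of partner B to the LUMO of partner A at B3LYP-D3(BJ)/def2-SVP, 5.3 eV, is larger than the gap from the HOMO of partner A to the LUMO of partner B at B3LYP-D3(BJ)/def2-SVP, 3.3 eV. That pairing goes in my notes, and I turn to the structures.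

I write the step out: `CO/[CH:3]=[CH:5]/[CH:1]=[CH2:6].C[C:9](c1ccco1)=[S:4]>>CO[C@H:3]1[CH:5]=[CH:1][CH2:6][S:4][C@:9]1(C)c1ccco1`. As drawn, from left to right, this step is a hetero-Diels-Alder reaction of a diene with a thiocarbonyl compound. What must change? Two bonds form, C3-C9 and C6-S4. C3 carries the methoxy group, and C6 is the methylene end of partner A. C9 carries a methyl group and the furan ring, and it is doubly bonded to S4. The new ring in the product has six atoms: C3, C5, C1, C6, S4 and C9. C5-C1 rises to a double bond. C3-C5 drops to a single bond, C1-C6 drops to a single bond, and C9-S4 drops to a single bond. Do the two new bonds close in one stage? Which of them comes first? And what does the saddle point look like?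

I go to the transition state. There the reacting atoms form a ring of six atoms, and the shape is exo. The optimised structure has lengths of 2.56 Å for C3-C9 and 2.07 Å for C6-S4 at the transition state. I hold these against a C3-C9 distance of 1.58 Å at the product end of the path and a C6-S4 distance of 1.85 Å. Now a second measure. By bond order is meant the Wiberg bond order in the IAO basis, by charge the IAO charge, at B3LYP-D3(BJ)/def2-SVP. The bond order of C3-C9 at the transition state, 0.24, is smaller than that of C6-S4, 0.67. In terms of progress, C3-C9 has covered 25% of the way to its product bond order at the transition state, and C6-S4 has covered 68% of the way to its product bond order. On the sequence, along the path C6-S4 changes before C3-C9. Does the path pause between them? Along the path the bonds change in one stage. Where does the saddle point lie between the two ends? On average the two forming bonds stand at 46% of their change in bond order at the transition state, and the saddle point is central.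

Which partner gives electrons on the way there? Partner A has given up 0.11 e of charge at the transition state, and partner B has taken up 0.11 e of charge at the transition state. I check the two thiocarbonyl atoms against their starting charges. I note C9 with a charge of -0.05 e at the reactant end of the path and C9 with a charge of -0.16 e at the transition state. Then I note S4 with a charge of -0.10 e at the reactant end of the path and S4 with a charge of 0.08 e at the transition state.

Now the energy. How high is the climb? What follows is electronic energy at ωB97M-V/def2-TZVP on geometries from B3LYP-D3(BJ)/def2-SVP in the gas phase, with each barrier counted from the separated molecules, wherever nothing else is named. The calculation arrives at a barrier that comes to 13.5 kcal/mol in electronic energy above the separated molecules at ωB97M-V/def2-TZVP//B3LYP-D3(BJ)/def2-SVP in the gas phase. Where does the step end? I land on a reaction energy that comes to -31.1 kcal/mol in electronic energy between the separate, relaxed molecules of the two sides at ωB97M-V/def2-TZVP//B3LYP-D3(BJ)/def2-SVP in the gas phase.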